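`o1[cH:2][cH:6][cH:1][cH:5]1.O=C/[CH:8]=[CH:3]/c1ccco1`

Let us draw the ring of atoms in which the bonds change: C2, C6, C1 and C5 come from the furan `c1ccoc1`, and C8 and C3 come from the alkene of `O=C/C=C/c1ccco1`. At the saddle point these reacting atoms form a ring of six, and the approach is exo, with the enal s-cis. The labelled equation on the board is `o1[cH:2][cH:6][cH:1][cH:5]1.O=C/[CH:8]=[CH:3]/c1ccco1>>O=C[C@@H:8]1[C@@H:2]2O[C@@H:5]([CH:1]=[CH:6]2)[C@H:3]1c1ccco1`.

We read the changes off the drawing. C2-C8 forms and C5-C3 forms. C6-C1 rises to a double bond. C2-C6 drops to a single bond, C1-C5 drops to a single bond, and C8-C3 drops to a single bond. C8 carries the aldehyde group and C3 carries the second furyl ring. The product `O=C[C@H:8]1[C@H:3](c2ccco2)[C@@H:5]2[CH:1]=[CH:6][C@H:2]1O2` keeps the oxygen of the first furan as a bridge between C2 and C5.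

The saddle point and the minima on both sides are optimised at B3LYP-D3(BJ)/def2-SVP, and all other levels are single points on those structures. How high is the barrier at the geometry's own level? What does each of the other levels give for it? Is the product above or below the separated molecules?

Before any energy goes on the board we fix the convention: what follows is electronic energy at B3LYP-D3(BJ)/def2-SVP in the gas phase wherever nothing else is named, with each barrier counted from the separated molecules. For this cycloaddition we write down that with the saddle point and the minima on both sides kept as optimised at B3LYP-D3(BJ)/def2-SVP, the barrier in electronic energy above the separated molecules in the gas phase comes to 20.7 kcal/mol at B3LYP-D3(BJ)/def2-SVP, 29.6 kcal/mol at B3LYP/6-31G(d), 20.2 kcal/mol at M06-2X/6-311+G(d,p), 22.8 kcal/mol at M06-2X/def2-TZVP, 21.5 kcal/mol at ωB97M-V/def2-TZVP and 24.4 kcal/mol at ωB97X-D/def2-TZVP.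

Now the reaction energies, in the same order of levels. The geometry's own level yields a reaction energy of 0.6 kcal/mol in electronic energy between the separate, relaxed molecules of the two sides at B3LYP-D3(BJ)/def2-SVP in the gas phase. Beside it we put a reaction energy of 7.6 kcal/mol in electronic energy between the separate, relaxed molecules of the two sides at B3LYP/6-31G(d)//B3LYP-D3(BJ)/def2-SVP in the gas phase. Then comes a reaction energy of -5.1 kcal/mol in electronic energy between the separate, relaxed molecules of the two sides at M06-2X/6-311+G(d,p)//B3LYP-D3(BJ)/def2-SVP in the gas phase. Under that stands a reaction energy of -1.9 kcal/mol in electronic energy between the separate, relaxed molecules of the two sides at M06-2X/def2-TZVP//B3LYP-D3(BJ)/def2-SVP in the gas phase. The next line has a reaction energy of -6.7 kcal/mol in electronic energy between the separate, relaxed molecules of the two sides at ωB97M-V/def2-TZVP//B3LYP-D3(BJ)/def2-SVP in the gas phase. The column closes with a reaction energy of -3.0 kcal/mol in electronic energy between the separate, relaxed molecules of the two sides at ωB97X-D/def2-TZVP//B3LYP-D3(BJ)/def2-SVP in the gas phase.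

What remains is how each barrier stands against that of the geometry's own level, and we go through the levels once again. Set against B3LYP-D3(BJ)/def2-SVP, B3LYP/6-31G(d)//B3LYP-D3(BJ)/def2-SVP raises the barrier, counted from the separated molecules, by 8.8 kcal/mol, both in electronic energy in the gas phase. Set against B3LYP-D3(BJ)/def2-SVP, M06-2X/6-311+G(d,p)//B3LYP-D3(BJ)/def2-SVP moves the barrier, counted from the separated molecules, by 0.5 kcal/mol, which counts as about the same, both in electronic energy in the gas phase. Set against B3LYP-D3(BJ)/def2-SVP, M06-2X/def2-TZVP//B3LYP-D3(BJ)/def2-SVP raises the barrier, counted from the separated molecules, by 2.1 kcal/mol, both in electronic energy in the gas phase. Set against B3LYP-D3(BJ)/def2-SVP, ωB97M-V/def2-TZVP//B3LYP-D3(BJ)/def2-SVP moves the barrier, counted from the separated molecules, by 0.7 kcal/mol, which counts as about the same, both in electronic energy in the gas phase. Set against B3LYP-D3(BJ)/def2-SVP, ωB97X-D/def2-TZVP//B3LYP-D3(BJ)/def2-SVP raises the barrier, counted from the separated molecules, by 3.7 kcal/mol, both in electronic energy in the gas phase.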